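The forecaster's first thought began with this drawing: `Nc1c2n(c([C@H]3[C@@]([C@@H]([C@@H](CO)O3)O)(O)C)cc2[C:8]#[CH:5])ncn1.c1cc(ccc1OC)[N:1]=[N+:4]=[N-:2]>>c1c(OC)ccc(c1)-[n:1]1[n:4][n:2][c:8]([cH:5]1)-c1cc([C@@H]2O[C@@H]([C@@H](O)[C@]2(O)C)CO)n2c1c(N)ncn2`. The forecaster had the drawings, the bonds that change, the method and the questions, and no number. Read left to right, the step is a cycloaddition of an azide to a terminal alkyne that gives the 1,4-triazole. In the drawing, C5-N1 and C8-N2 are the two bonds that form, and they close the triazole ring.

The forecaster reasoned that both partners would have to bend away from linearity before much bonding was repaid. It reasoned that the azide would also have to give up its stabilised, delocalised form. Those costs should keep the barrier up even in a strongly exothermic step. The forecaster judged the anisyl group a mild donor that would raise the azide's filled orbitals slightly. It thought the aminated bicycle would neither strongly activate nor deactivate the alkyne. The forecaster concluded that no large polar acceleration should be available. Aryl conjugation on the alkyne might help slightly. In the gas phase the two partners should gain some stabilisation from contact with each other. The forecaster expected part of that contact to be lost at the saddle point. That loss should push the barrier up a little.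

The forecaster expected the two forming bonds to differ modestly in length at the saddle point. It reasoned that C5 would carry only hydrogen and let N1 come close in spite of the aryl ring on N1. It expected the fused ring on C8 to keep N2 further off. It also thought the terminal nitrogen would tend to bond later when an azide adds to an aryl alkyne. The forecaster concluded that C5-N1 should be the shorter of the two.

The neural network potential OrbMol v2 yielded the energies and structures. The potential was trained to match ωB97M-V/def2-TZVPD. A small network taught on like steps at the potential's target DFT level corrected both geometries and energies. Barriers count from the complex of the two partners, in gas-phase electronic energy. The computation returns an activation barrier of 27.2 kcal/mol. The blind forecast of 23.0 kcal/mol for the barrier lies 4.2 kcal/mol under the calculated value. The step as a whole carries a -69.6 kcal/mol reaction energy between the minima at either end. The start is one located arrangement of the partners, in one conformer, which need not be the lowest.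

Now for the bonds themselves. Here, the charges and the Wiberg bond orders were taken from GFN2-xTB. The two new bonds carry a C5-N1 bond order of 0.27 in the transition state and a C8-N2 bond order of 0.24. Within the alkyne and the azide, the same structure has a C5-C8 bond order of 2.51 and an N4-N2 bond order of 2.09. The finished ring has C5-N1 measuring 1.35 Å at the path's end and C8-N2 at 1.36 Å in the path's last minimum.

On the carbon that bears hydrogen, the optimised structure has a C5-N1 distance of 2.07 Å at the saddle. The forecast of 2.12 Å for C5-N1 is 0.05 Å longer than the calculated value. On the ring-bearing carbon, the computed geometry has C8-N2 of length 2.22 Å in the transition structure. The forecast of 2.28 Å for C8-N2 is 0.06 Å longer than the calculated value. Not drawn is a hydrogen bond at the end, from a hydrogen on nitrogen to N2.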